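What could the forecaster see? Only the drawn reaction, `C[CH2:9][C@H:1](C)[C@@H:3](O)[O:7]N>>C/[CH:1]=[CH:3]/O.C[CH2:9][O:7]N`, the list of bonds that change, and the method. It saw no geometry of the saddle point and no energy.

What do the structures themselves say? In the reactant `C[CH2:9][C@H:1](C)[C@@H:3](O)[O:7]N` the ethyl carbon C9 is bonded to C1, and C3 carries a hydroxyl group and the oxygen O7, which in turn bears the amino group. Between reactant and products C1-C9 breaks, C3-O7 breaks, and C9-O7 forms. C3-C1 rises to a double bond. The products are `C/[CH:1]=[CH:3]/O` and `C[CH2:9][O:7]N`. The reacting atoms C1, C3, O7 and C9 make a ring of four.

How high did the forecaster think the barrier would be? The forecaster reasoned that a saturated carbon handed over within a four-atom ring is electronically poor, because that carbon would have to be partly bonded to both C1 and O7 with a single electron pair to share. It reasoned that the small ring would also force awkward angles. The forecaster thought the hydroxyl group on C3 and the nitrogen on O7 would help somewhat, but that neither would remove the basic difficulty. The barrier was therefore expected to exceed that of a six-centre hydrogen transfer.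

What lengths did it picture? The forecaster expected C1-C9 to be considerably stretched at the saddle point. It expected C3-O7 to be stretched to a smaller degree, since the hydroxyl group was thought to assist the departure of the oxygen.

Where did it place the saddle point? The forecaster argued that bond breaking would be advanced while the new bond would remain long and the double bond incomplete, so it expected a central transition state.

What geometry does the calculation give? The four-atom ring shows 2.15 Å for C9-O7 and 2.52 Å for C1-C9 and 1.94 Å for C3-O7 at the transition state.

How far has each bond changed there? A word on the measures: the bond orders are of Wiberg's kind, in the IAO basis and the charges are IAO charges, at B3LYP-D3(BJ)/def2-SVP on the data set's geometries. The calculation gives a C9-O7 bond order of 0.39 at the transition state and a C3-C1 bond order of 1.41. For the two breaking bonds, the bond order of C1-C9 at the transition state, 0.38, and that of C3-O7, 0.37, are about the same. On the shares of change: C9-O7 stands at 40% of its change in bond order at the transition state, and C1-C9 stands at 62% of its change in bond order. For the third bond, C3-O7 stands at 60% of its change in bond order. Over the set, on average the three forming and breaking bonds stand at 54% of their change in bond order.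

How is the charge spread over the ring? The calculation puts 0.20 e on C3 and -0.40 e on O7.

What of the energies? The convention comes before them: unless something else is named, an energy here is an electronic energy at B3LYP-D3/TZVP in the gas phase, and a barrier is counted from the reactant as the data set optimised it on its own. The energies are the RGD1 data set's own, at B3LYP-D3/TZVP; the set assigned the saddle point to this reaction with a trained classifier and reports no path followed from it at a DFT level; bond orders and charges are ours, at B3LYP-D3(BJ)/def2-SVP on the data set's geometries. The calculation gives a 91.1 kcal/mol barrier in electronic energy at B3LYP-D3/TZVP in the gas phase (above the reactant as the data set optimised it on its own). For the two sides it gives a reaction energy of 28.0 kcal/mol in electronic energy at B3LYP-D3/TZVP in the gas phase (between the molecules of the two sides, each as the data set optimised it on its own). The way back has a 63.2 kcal/mol reverse barrier in electronic energy at B3LYP-D3/TZVP in the gas phase (above the separate products, each as the data set optimised it on its own).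

What became of each item? On the barrier: the blind forecast of 62.0 kcal/mol for the barrier in electronic energy at B3LYP-D3/TZVP in the gas phase (above the reactant as the data set optimised it on its own) lies 29.1 kcal/mol under the calculated value. On the carbon-carbon bond that breaks: the blind forecast of 2.15 Å for C1-C9 at the transition state is 0.37 Å shorter than the calculated value. On the carbon-oxygen bond that breaks: the forecast of 1.95 Å for C3-O7 is 0.01 Å longer than the calculated value and counts as a hit. On the position of the saddle point: the blind forecast that the transition state would be central holds: the transition state is central.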